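Start with what hangs on the double bond of `C[C:2](=O)[O:5]/[CH:8]=[CH:4]\[C:6](C1OCCO1)=[O:7]`. C8 carries one hydrogen and O5, and O5 is the ester oxygen of an acetyl group whose carbonyl carbon is C2. C4 carries one hydrogen and C6. C6 is a ketone carbon, double-bonded to O7, and it also bears a dioxolane ring through the ring carbon that stands between the ring oxygens. That ring has five atoms, two of them oxygen. The double bond is drawn with O5 and C6 on the same side. Walk along the chain from O5 and you pass C8, C4 and C6 to reach O7, with the acetyl group on one end and a plain carbonyl oxygen on the other.

The reaction as drawn carries the acetyl group from one end of that chain to the other: `C[C:2](=O)[O:5]/[CH:8]=[CH:4]\[C:6](C1OCCO1)=[O:7]>>C[C:2](=O)[O:7]/[C:6](C1OCCO1)=[CH:4]\[CH:8]=[O:5]`. On the right-hand side O7 holds the acetyl group, and C6 bears O7, the dioxolane ring and a double bond to C4. C8 is now an aldehyde carbon with O5 as its carbonyl oxygen. The double bond on this side is drawn with O7 and C8 on the same side. Both structures are enol esters with a carbonyl group at the far end of the chain: a ketone on the left, an aldehyde on the right.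

Each number in a solvent rests on single points at the gas-phase geometries, in electronic energy at B3LYP-D3(BJ)/def2-SVP, and is set against the gas phase; the barrier is counted from the minimum at the reactant end of the path; up to 0.5 kcal/mol counts as about the same. For the acetyl transfer from O5 to O7 the calculation finds a barrier of 13.2 kcal/mol in the gas phase. With the conductor-like model, acetonitrile raises the barrier by 0.4 kcal/mol; toluene raises it by 0.2 kcal/mol: both count as about the same as in the gas phase. The acetyl carbon C2 keeps its methyl group and its carbonyl oxygen on both sides of the arrow. With SMD, acetonitrile lowers the barrier by 0.1 kcal/mol; toluene lowers it by 0.4 kcal/mol: both count as about the same as in the gas phase. The two continuum models part most for toluene: SMD gives a barrier 0.6 kcal/mol lower than the conductor-like model. The dioxolane ring stands on C6 on both sides of the arrow. The charges are IAO charges. The labelled atoms are the acetyl carbon C2, the oxygens O5 and O7, and the chain carbons C8, C4 and C6; at them O7-C2 forms, O5-C2 breaks, C6-C4 rises to a double bond, C8-O5 rises to a double bond, O7-C6 drops to a single bond and C4-C8 drops to a single bond. The labelled atoms bear 0.17 e more charge, whatever its sign, at the transition state than at the reactant end of the path. Take 100 steps computed alike whose labelled atoms bear over 0.10 e more charge, signs aside, at the transition state: acetonitrile in the conductor-like model lowers the barrier in 64 of them, leaves it about the same in 20 and raises it in 16; this step is among the 20 with about the same barrier; in SMD acetonitrile leaves this step's barrier about the same.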